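In `C[C-:2]1[C:3](=[CH2:4])[N@@H+:6]1C>>C[C:2](=[C:3]=[CH2:4])[NH:6]C` the bond that has to break is N6-C3, and the bond that has to be built up is C2-C3, a single bond that rises to a double bond. In this step a carbon-nitrogen bond breaks and a carbon-carbon single bond becomes a double bond; the steps of its class, steps that start from one molecule, taken from a public data set and computed anew, all share this pattern of bonds between the same elements. For the class it counts which bonds change and which of them share an atom, nothing else in the molecule; no member has more than 10 non-hydrogen atoms.

The reactant is one molecule with a three-membered ring of C2, C3 and N6. It carries two formal charges, minus on C2 and plus on N6, and is neutral overall. C2 has no hydrogen: its three bonds go to a methyl group, to C3 and to N6. N6 has four bonds, to C2, to C3, to a methyl group and to one hydrogen. C3 stands in the ring and also holds the methylene end C4 by a double bond outside the ring. The bond that breaks is one of the two ring bonds at N6, and the ring opens with it. The product is an open-chain allene, with both formal charges gone. New in it is the run of double bonds from C2 through C3 to C4, and C3 bears those two double bonds alone. C2 now bears the methyl group and the nitrogen. N6 is a neutral amine nitrogen bonded to C2, its methyl group and its hydrogen.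

In this class one molecule passes through the saddle point; level, geometries and harmonic frequencies: B3LYP-D3(BJ)/def2-SVP, gas phase; both barriers count from the minimum at the reactant end of the path. At absolute zero the vibrations still hold energy, the zero-point energy; its change up to the saddle point corrects the electronic barrier. The electronic barrier of this step, 5.1 kcal/mol, becomes 3.7 kcal/mol with zero-point energy: the correction amounts to -1.4 kcal/mol. Counted over 74 of the class's steps, the correction has a median of -1.1 kcal/mol; the middle four fifths reach from -1.4 kcal/mol to -0.7 kcal/mol; the step told here lies at the lower end of that range. A margin of 0.4 kcal/mol around the electronic barrier less 1.1 kcal/mol took in at least four in five of these steps: keep it for a further step. The rule's answer for this step is 4.0 kcal/mol, the calculated barrier 3.7 kcal/mol; they part by 0.3 kcal/mol: inside the margin.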